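`Cl[B:5](Cl)[CH2:8]/[CH:7]=[CH:1]/Cc1ccccc1>>Cl[B:5](Cl)[C@H:1](Cc1ccccc1)[CH:7]=[CH2:8]`

`C[Si](C)(C)/[CH:1]=[CH:7]/[CH2:8][B:5](Cl)Cl>>C[Si](C)(C)[C@H:1]([CH:7]=[CH2:8])[B:5](Cl)Cl`

Read from left to right, both reactions drawn here are of one class: each is a 1,3-borotropic shift of an allylboron compound.

Both the benzyl member and the trimethylsilyl member start from a chain of three carbons, C8, C7 and C1, with a double bond between C7 and C1. C8 is a methylene carbon, and it carries the boron atom B5, which holds two chlorines. In both reactions B5-C1 forms and B5-C8 breaks in the same step, which takes the boron from one end of the chain to the other. C7-C1 drops to a single bond and C8-C7 rises to a double bond. The one group that is changed sits on C1, the atom where the new bond to boron forms. In the benzyl member, that group is joined to C1 through a methylene carbon, which stands between C1 and a phenyl ring. In the trimethylsilyl member, C1 is bonded directly to a silicon atom with three methyl groups on it. Each product has a terminal vinyl group made of C7 and C8, with no boron left on C8. C1 is now a stereocentre with four different groups: one hydrogen, the vinyl group, the boron with its two chlorines, and the benzyl or trimethylsilyl group.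

Electronic energy and the level B3LYP-D3(BJ)/def2-SVP hold for every barrier here; both members' barriers are counted from the reactant at its lowest located minimum; the geometries come from the gas phase for both media; gaps of 1.0 kcal/mol or less are left uncalled. For the benzyl member the barrier in the gas phase is 23.6 kcal/mol, for the trimethylsilyl member it is 21.2 kcal/mol: the two lie 2.4 kcal/mol apart, and the trimethylsilyl member has the lower barrier. The barriers in a conductor-like polarizable continuum model of acetonitrile are 20.5 kcal/mol for the benzyl member and 18.4 kcal/mol for the trimethylsilyl member: the trimethylsilyl member has the lower one, by 2.1 kcal/mol. Set against the gas phase, the conductor-like model of acetonitrile moves the benzyl member's barrier by -3.1 kcal/mol and the trimethylsilyl member's by -2.8 kcal/mol; the gap, the trimethylsilyl member's barrier less the benzyl member's, goes from -2.4 kcal/mol to -2.1 kcal/mol: a move of 0.3 kcal/mol. For the 90 pairs counted in this class, which 91 reactions make up, the median size of a barrier's move is 0.5 kcal/mol, that of a gap's move 0.2 kcal/mol; 0.4 kcal/mol or less holds for eight of ten gaps; 56 of the pairs have a gap that is called in the gas phase: in the conductor-like model of acetonitrile the order is kept in 54 of these, turned round in none and too close to call in 2; the count holds this pair too. Turning to a further pair of the class, carry the gap over from the gas phase to the conductor-like model of acetonitrile unchanged and allow 0.4 kcal/mol, which covers eight cases of ten; against a gap's 0.2 kcal/mol, a barrier's own median move is 0.5 kcal/mol: twice as much or more; these numbers leave aside how near the continuum model comes to the truth. With 0.3 kcal/mol, the move of this pair's gap lies within the 0.4 kcal/mol that eight of ten keep; the pair's order holds: the trimethylsilyl member has the lower barrier in the gas phase and in the conductor-like model of acetonitrile.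

How often such an estimate holds was counted on some computed cases of the class; for further cases it may hold less often.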